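`[H]/N=[C:2](/[CH:3]=[CH:5]\N)[C:9](C)(C)[CH3:8]`

I start with the groups. C2 carries a nitrogen through a double bond, and that nitrogen bears one hydrogen. C2 also carries C9 and C3. C9 is a quaternary carbon: it holds two methyl groups, the methyl carbon C8, and C2. C3 is joined by a double bond to C5, and C5 carries an amino group. So a vinyl arm with an amino group at its far end sits on the imine carbon, next to a tertiary butyl group. I write the reaction down before I go further: `[H]/N=[C:2](/[CH:3]=[CH:5]\N)[C:9](C)(C)[CH3:8]>>C[C:9](C)=[CH2:8].N=[C:2]=[CH:3][CH2:5]N`.

Now I read the changes. H8 leaves C8 and lands on C5. C5-H8 forms. C8-H8 breaks. C9-C2 breaks too. C9-C8 rises to a double bond, so C9 and its methyl groups leave as an alkene. C2-C3 gains double-bond character. C3-C5 drops to a single bond. C2 ends up doubly bonded on both sides, to its nitrogen and to C3. C5 ends up with the amino group and two hydrogens. The reacting atoms H8, C8, C9, C2, C3 and C5 form a ring of six atoms at the transition state.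

What should that do? The forecaster reasoned that this was a retro-ene fragmentation. It thought that no charges or radicals would be needed. It expected one pericyclic transition state and a single stage, with no hidden intermediate. The forecaster argued that the amino group would make C5 a good acceptor for the hydrogen, which is probably mistaken, since that group makes C3, not C5, the basic end of the alkene. It reasoned that the nitrogen on C2 would ease the cumulated double bond, so the barrier should sit below that of a hydrocarbon case. The two methyl groups on C9 should help by stabilising the alkene that would form. Against this, the strong C9-C2 bond would have to break and the conjugation of the reactant would be lost. The forecaster concluded with a single figure for the barrier from that balance. The forecaster reasoned that the hydrogen transfer would run ahead. It expected C8-H8 to be well stretched at the transition state, while C9-C2 would have lengthened only partly. It concluded that C8-H8 would change before C9-C2. The forecaster inferred a central transition state from one change advanced and the other lagging.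

Now I walk the path. Barriers are counted from the minimum at the reactant end of the path; unless something else is named they are given in electronic energy, in the gas phase, at B3LYP-D3(BJ)/def2-SVP. Charges are IAO charges and bond orders are Wiberg bond orders in the IAO basis. I watch the bond H8 must reach, the one H8 must leave, and the one between C9 and C2. Where do they stand at the start of the stretch? 1% into the stretch of the path in which the bonds change, the electronic energy at B3LYP-D3(BJ)/def2-SVP in the gas phase stands at 23.0 kcal/mol above the minimum at the reactant end of the path; C5-H8 is 2.09 Å long (bond order 0.02), C8-H8 is 1.09 Å long (0.94), C9-C2 is 1.78 Å long (0.85).

Next I look for the top of the climb. Where along the stretch does it lie? The transition state comes at 66% of the stretch of the path in which the bonds change. Its position next: the blind forecast that the transition state would be central holds: judged by how far the bond changes have come, the transition state is central. How high is it? The calculation puts the top at a barrier in electronic energy above the minimum at the reactant end of the path at B3LYP-D3(BJ)/def2-SVP in the gas phase that comes to 65.7 kcal/mol. Beside it stands a barrier in electronic energy above the minimum at the reactant end of the path at ωB97M-V/def2-TZVP//B3LYP-D3(BJ)/def2-SVP in the gas phase that comes to 72.1 kcal/mol. On the height, the blind forecast of 42.0 kcal/mol for the barrier in electronic energy above the minimum at the reactant end of the path at B3LYP-D3(BJ)/def2-SVP in the gas phase was 23.7 kcal/mol too low.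

Now the sequence. Do the bonds go one after the other? C8-H8 is half changed at 66% of the stretch of the path in which the bonds change. C9-C2 is half changed at 53% of that stretch. The blind forecast that C8-H8 would change before C9-C2 along the path has the numbers leaning against it: they put C9-C2 ahead, though not by enough on every measure for a firm call. How do the two bonds at H8 compare? C8-H8 and C5-H8 are about equally far along at the transition state. How many stages does the path run through? The blind forecast that the path would run in one stage holds: the path has a single stage.

One point remains for me to read. How do the same bonds stand near the close of the stretch? 98% into the stretch of the path in which the bonds change, the electronic energy at B3LYP-D3(BJ)/def2-SVP in the gas phase stands at 47.7 kcal/mol above the minimum at the reactant end of the path; C5-H8 is 1.12 Å long (bond order 0.87), C8-H8 is 1.89 Å long (0.06), C9-C2 is 2.66 Å long (0.04). The point at 98% of that stretch is not the path's end: its energy stands 16.3 kcal/mol above the minimum at the product end of the path. The calculation gives a reaction energy in electronic energy between the minima at the two ends of the path at B3LYP-D3(BJ)/def2-SVP in the gas phase that comes to 31.4 kcal/mol.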